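Look at the reaction as drawn: `N#CC[C:7]#[N+:1][S-:8].CO[C@H](C)[CH:2]=[O:3]>>CO[C@H](C)[C@@H:2]1[C:7](CC#N)=[N:1][S:8][O:3]1`. C7 carries a methylene group, and that methylene bears a cyano group; C2, the aldehyde carbon, carries a hydrogen and a stereocentre with a methoxy group and a methyl group on it. As drawn, from left to right, this step is a 1,3-dipolar cycloaddition of a nitrile sulfide to a carbonyl group. This way round is one of two ways in which these two partners could add; calculation alone does not settle which way such partners take in an experiment. What is each molecule? The nitrile sulfide `N#CC[C:7]#[N+:1][S-:8]` has a triple bond between C7 and N1; N1 bears a positive formal charge, and S8, bonded to N1, bears a negative one. The aldehyde `CO[C@H](C)[CH:2]=[O:3]` brings the double bond C2-O3. Which bonds change? You can read two new bonds off the drawing: C7-C2 forms between the two carbons, and S8-O3 forms between the sulfur and the oxygen. C2-O3 drops to a single bond, and C7-N1 is drawn as a double bond in the product. And what do you get? You get `CO[C@H](C)[C@H:2]1[O:3][S:8][N:1]=[C:7]1CC#N`, a neutral five-membered ring of C2, C7, N1, S8 and O3, in which C2 is a new stereocentre. The geometries are those optimised in the gas phase, and a solvent model enters by single-point energies on them; every barrier is taken from the separated molecules; all barriers rest on electronic energies from B3LYP-D3(BJ)/def2-SVP. For this step a barrier of 5.1 kcal/mol in the gas phase stands beside one of 10.5 kcal/mol in a conductor-like polarizable continuum model of acetonitrile: the change of medium shifts the barrier by +5.4 kcal/mol. Among the steps counted for the class, 49 in all, this change of medium moves the barrier by +3.8 kcal/mol in the median; +2.1 kcal/mol to +5.4 kcal/mol covers eight of ten steps; this step does not belong to those counted and lies at the upper edge of that span; like most steps that carry a note of their own, this step was left out of the count. With a further step of the class in view, the estimate of the barrier in the conductor-like model of acetonitrile is the value in the gas phase plus 3.8 kcal/mol, in most cases within 1.7 kcal/mol (so far does the span reach from its median); the margin takes up the spread of the shift: how near a continuum model comes to a real solvent is another matter. Worked through for this step, 5.1 kcal/mol plus 3.8 kcal/mol equals 8.9 kcal/mol; computed in the conductor-like model of acetonitrile, the barrier is 10.5 kcal/mol, a distance of 1.6 kcal/mol, inside the margin; with nothing added the gap would be 5.4 kcal/mol.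

How often such an estimate holds was counted on some computed cases of the class; for further cases it may hold less often.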